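The ring on the left of `CC(=O)O[C:3]1=[C:5](C)[C:7](=[O:10])[C:1](=[O:4])[O:6]1>>CC(=O)O[C:3]([C:5](C)=[C:7]=[O:10])=[O:6].[C-:1]#[O+:4]` has five members, one of them an oxygen atom. C3 carries an acetoxy group and is double-bonded to C5, which carries a methyl group. C1 and C7 are neighbouring carbonyl carbons, with O4 on C1 and O10 on C7, and O6 links C1 to C3. The step drawn here, read from left to right, is a loss of carbon monoxide from a furan-2,3-dione to an alpha-oxoketene. O6-C1 and C1-C7 break, so C1 leaves with O4. O6-C3 rises to a double bond, C7-C5 rises to a double bond, C1-O4 rises to a triple bond, and C5-C3 drops to a single bond. C3 keeps its acetoxy group and C5 keeps its methyl group.

The forecaster reasoned that O6-C1 should be stiff because lone-pair donation from O6 into the C1 carbonyl should give it partial double-bond character. The forecaster argued that C1-C7 should be weak because repulsion between two electron-poor carbonyl carbons should weaken it. It expected C1-C7 to change first and O6-C1 to follow. The forecaster reasoned that trading ring bonds for carbon monoxide and a conjugated ketene should be roughly thermoneutral or slightly uphill, and that the transition state should therefore lie central on the path. The forecaster judged that the barrier would be the price of breaking a carbon-carbon bond between two carbonyls with no nucleophilic assistance. The forecaster expected one concerted passage with no plateau.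

The path can now be followed from the reactant end. Unless something else is named, an energy here is an electronic energy at B3LYP-D3(BJ)/def2-SVP in the gas phase, and a barrier is counted from the minimum at the reactant end of the path. By bond order is meant the Wiberg bond order in the IAO basis. Take the two bonds at C1: 3% into the stretch of the path in which the bonds change, the electronic energy at B3LYP-D3(BJ)/def2-SVP in the gas phase stands at 5.3 kcal/mol above the minimum at the reactant end of the path; O6-C1 is 1.51 Å long (bond order 0.81), C1-C7 is 1.59 Å long (0.85). Which of these two bonds moves first? The blind forecast that C1-C7 would change before O6-C1 along the path does not hold: along the path O6-C1 changes before C1-C7. O6-C1 is half changed at 21% of the stretch of the path in which the bonds change, and C1-C7 is half changed at 48% of that stretch. Where does the transition state lie? The transition state lies at 50% of that stretch. How far have the two bonds come there? At the transition state, C1-C7 is less advanced than O6-C1. As for its character, the blind forecast that the transition state would be central does not hold: judged by how far the bond changes have come, the transition state is late. How high is that saddle point? The calculation gives a barrier in electronic energy above the minimum at the reactant end of the path at B3LYP-D3(BJ)/def2-SVP in the gas phase that comes to 22.8 kcal/mol. Beside it stands a barrier in electronic energy above the minimum at the reactant end of the path at ωB97M-V/def2-TZVP//B3LYP-D3(BJ)/def2-SVP in the gas phase that comes to 22.6 kcal/mol. On this height, the blind forecast of 33.0 kcal/mol for the barrier in electronic energy above the minimum at the reactant end of the path at B3LYP-D3(BJ)/def2-SVP in the gas phase was 10.2 kcal/mol too high. The blind forecast that the path would run in one stage holds: the path runs in one stage. Returning to C1 and its two bonds, 74% into the stretch of the path in which the bonds change, the electronic energy at B3LYP-D3(BJ)/def2-SVP in the gas phase stands at 20.2 kcal/mol above the minimum at the reactant end of the path; O6-C1 is 2.34 Å long (bond order 0.10), C1-C7 is 2.34 Å long (0.16). At 74% of that stretch the path is not yet at its end: the energy there lies 8.5 kcal/mol above the minimum at the product end of the path. The step as a whole has a reaction energy in electronic energy between the minima at the two ends of the path at B3LYP-D3(BJ)/def2-SVP in the gas phase that comes to 11.7 kcal/mol.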